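Read the groups off the drawing: `C[N+:9]([B-:1](F)(F)[CH2:5][C:3](c1ccco1)=[CH2:2])=[CH2:6]>>C[N:9]([B:1](F)F)[CH2:6][CH2:2][C:3](c1ccco1)=[CH2:5]`. As drawn, from left to right, this step is a transfer of the allyl group from boron to the imine carbon within the adduct of an allylborane with an imine, over a ring of six, giving an aminoborane. On the left, B1 bears two fluorines and is bonded to N9, with a formal negative charge on boron and a formal positive charge on nitrogen. N9 carries a methyl group and is joined by a double bond to C6, a methylene end. The allyl group on B1 runs from C5, a methylene, through C3 to C2, another methylene end, which is joined to C3 by a double bond. C3 also bears a furan ring, attached through the ring carbon next to the ring oxygen. The new bond is C2-C6, between the two methylene ends. C5-B1 breaks, and C5 leaves boron. C3-C5 rises to a double bond, C2-C3 drops to a single bond, and N9-C6 drops to a single bond. On the right the formal charges are gone: B1 has three neighbours, and C6 and C2 make a two-carbon link from N9 to C3, which now carries C5 as its methylene end. Nothing was optimised in a solvent model: the gas-phase geometries are kept, and the energy in such a model is computed on them as they are; every barrier is taken from the reactant at its lowest located minimum; one level serves throughout, B3LYP-D3(BJ)/def2-SVP, and the energies are electronic. This step's numbers are for its boat transition state. This step's barrier is 10.6 kcal/mol in the gas phase and 12.0 kcal/mol in a conductor-like polarizable continuum model of toluene; the shift with the change of medium is +1.4 kcal/mol. Among the steps counted for the class, 81 in all, the shift of the barrier has +1.2 kcal/mol as its median and +0.5 kcal/mol to +1.8 kcal/mol as the span of eight in ten; this step, itself counted, lies within that span. Turning to a further step of this class, its barrier in the gas phase plus 1.2 kcal/mol stands for the one in the conductor-like model of toluene; the margin on that is 0.7 kcal/mol, the farthest that the span runs from its median; the margin speaks of the shift alone and leaves open whether the continuum model is right; the margin of this class is larger than half of its median shift (0.7 kcal/mol against 1.2 kcal/mol): in eight of ten counted steps the barrier shifts the same way, by +0.5 kcal/mol at one end and +1.8 kcal/mol at the other. Carried out on this step, the rule gives 10.6 kcal/mol plus 1.2 kcal/mol, that is 11.8 kcal/mol, and the calculation in the conductor-like model of toluene has 12.0 kcal/mol; the gap, 0.2 kcal/mol, lies inside the margin; with nothing added the gap would be 1.4 kcal/mol.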